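`C[C:1]1(C)[S:4][CH:6]=[CH:8][CH:2]=[C:5]1c1ccccc1Cl>>C[C:1](C)=[C:5](c1ccccc1Cl)/[CH:2]=[CH:8]\[CH:6]=[S:4]`

`C[C:1]1(C)[CH:5]=[CH:2][CH:8]=[CH:6][S:4]1>>C[C:1](C)=[CH:5]/[CH:2]=[CH:8]\[CH:6]=[S:4]`

The two reactions shown share their class: either one, taken from left to right as drawn, is a six-electron ring opening of a 2H-thiopyran, in which the bond from sulfur to the saturated ring carbon breaks, to an open-chain thiocarbonyl compound with a cis middle double bond.

The single change between the two structures is the group on C5: a 2-chlorophenyl group in the 2-chlorophenyl member, a hydrogen atom in the hydrogen member. Left-hand side of each reaction: a six-membered ring of S4, C1, C5, C2, C8 and C6, with sulfur as its one heteroatom and C1 as the saturated ring carbon, carrying two methyl groups. Right-hand side of each reaction: that ring is gone and an open chain stands in its place, with the two methyl groups on C1 at one end and sulfur on C6 at the other, as a thiocarbonyl end.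

The bond changes are one set for both members. S4-C1 breaks. C1-C5, C2-C8 and S4-C6 each rise to a double bond. C5-C2 and C8-C6 each drop to a single bond.

Now where the varied group sits. On the left-hand side it is on C5, an atom whose bonds to C1 and C2 both change, and C5 is next to C1, one end of the breaking bond. On the right-hand side it is on C5 again, now an inner chain carbon next to the C1 end. In the 2-chlorophenyl member the chlorine lies further off, on the aryl carbon beside the one attached to C5.

Two reaction energies within 1.0 kcal/mol of each other are too close to call; otherwise the more negative one is named as the lower; in the solvent model no structure is relaxed again: reactants and products stand as optimised in the gas phase; both reaction energies are defined alike: the difference between the reactant and the product, each at its lowest located minimum, with the left-hand side subtracted; what is compared throughout is the electronic reaction energy at B3LYP-D3(BJ)/def2-SVP.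

The reaction energies in the gas phase are 13.9 kcal/mol (the 2-chlorophenyl member) and 10.9 kcal/mol (the hydrogen member); the difference comes to 3.0 kcal/mol, and the lower value belongs to the hydrogen member.

In a conductor-like polarizable continuum model of toluene, 12.9 kcal/mol is computed as the reaction energy of the 2-chlorophenyl member, 9.6 kcal/mol as that of the hydrogen member; the two differ by 3.3 kcal/mol, with the hydrogen member the lower.

The hydrogen member's reaction energy less the 2-chlorophenyl member's equals the energy of an exchange on paper, in which the hydrogen member's reaction runs forwards and the 2-chlorophenyl member's backwards.

The shifts from the gas phase to the conductor-like model of toluene are -1.0 kcal/mol (the 2-chlorophenyl member) and -1.3 kcal/mol (the hydrogen member); with its sign, the difference is -3.0 kcal/mol before and -3.3 kcal/mol after the change, 0.3 kcal/mol apart.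

For 222 pairs from 205 reactions of the class, by size, reaction energies shift by 0.7 kcal/mol in the median and differences change by 0.3 kcal/mol; eight in ten differences change by no more than 0.6 kcal/mol; for the 181 pairs that can be ranked in the gas phase, the ranking in the conductor-like model of toluene is the same in 177, reversed in none and too close to call in 4; this pair was itself counted.

For one more pair from the class, the difference in the conductor-like model of toluene can be put equal to the one in the gas phase, a rule that is off by 0.6 kcal/mol or less eight times out of ten; the ranking is kept in 177 of 181 ranked pairs; single reaction energies are shifted at least twice as much, 0.7 kcal/mol against 0.3 kcal/mol in the median; the accuracy of the continuum model is not what these counts test.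

This pair: a change of 0.3 kcal/mol in the difference, within the 0.6 kcal/mol that covers eight pairs in ten; the ranking is the same both times: the hydrogen member lies lower in the gas phase and in the conductor-like model of toluene.

How often such an estimate holds was counted on some computed cases of the class; for further cases it may hold less often.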